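The question is what barrier the step `N[C:2](=O)[CH:3](O)[CH:8]=[O:6]>>N[C:2](=O)[O:6]/[CH:8]=[CH:3]/O` has in two kinds of calculation on one set of geometries, whether it goes with its class, and what allowance a next step of that class needs. C3 stands between two carbonyl carbons: C2 belongs to a primary amide and C8 to an aldehyde, whose oxygen is O6. C3 also bears a hydroxyl group and one hydrogen, and C8 bears one hydrogen. The steps of its class are taken from two public data sets and computed anew: those in which the same pattern of bonds between the same elements forms, breaks and changes in order.

The reactant is a chain of three carbons, C2, C3 and C8, with the amide at one end, the aldehyde at the other and a secondary alcohol carbon in the middle. The reacting atoms are three carbons and one oxygen: C2, C3, C8 and O6. One bond forms, one breaks, and two change order. The amino group and the carbonyl oxygen stay bonded to C2, the hydroxyl group stays on C3, and each hydrogen stays on its atom. C2-C3 breaks and C2-O6 forms, so the amide carbon leaves the chain at C3 and comes to sit on the aldehyde oxygen, two bonds along from C3. C8-O6 drops to a single bond, and C8-C3 rises to a double bond. The product `N[C:2](=O)[O:6]/[CH:8]=[CH:3]/O` is a carbamate: C2 now bears the amino group, its carbonyl oxygen and O6, and has no carbon neighbour left; O6 links C2 to C8; C8 bears one hydrogen, and C3 bears the hydroxyl group and one hydrogen, with O6 and the hydroxyl group drawn trans across the new double bond. At the saddle point the reacting atoms form a ring of four atoms.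

Both barriers are electronic energies in the gas phase, counted from the minimum at the reactant end of the path, on geometries from B3LYP-D3(BJ)/def2-SVP. The barrier of this step: 76.8 kcal/mol at M06-2X/def2-TZVP; 77.5 kcal/mol at ωB97M-V/def2-TZVP; the move, +0.7 kcal/mol. In its class, 241 steps computed alike, the same change comes to -0.4 kcal/mol in the median and to between -1.3 kcal/mol and +0.7 kcal/mol in eight of ten: this step lies at the upper edge of that span. A small median move, -0.4 kcal/mol: what counts on a next step of this class computed alike is the allowance, 1.1 kcal/mol around the barrier at M06-2X/def2-TZVP with the median added: it held in eight of ten or more of these steps. This step's own sum, 76.4 kcal/mol, misses its barrier at ωB97M-V/def2-TZVP by 1.1 kcal/mol: within the allowance; taken as it is, the barrier at M06-2X/def2-TZVP misses that at ωB97M-V/def2-TZVP by 0.7 kcal/mol; this step is one of the 241 steps counted.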